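Start at the reactant end of the path, with two molecules to the left of the arrow and neither new bond in place. The step as drawn is `COC[C:4]#[N+:9][CH2-:1].CCC[C:2]#[N:6]>>CCC[C:2]1=[N:6][CH2:1][N:9]=[C:4]1COC`.

The step drawn here, read from left to right, is a 1,3-dipolar cycloaddition of a nitrile ylide to a cyano group.

Take the left side first. In `COC[C:4]#[N+:9][CH2-:1]` a methoxymethyl group stands on C4, C4 is joined to N9 by a triple bond, and N9 is joined to C1. N9 carries the formal positive charge, and C1 is a methylene end with the formal negative charge. In `CCC[C:2]#[N:6]` a propyl group stands on C2, and C2-N6 is drawn as a triple bond.

Now the right side. The drawing of `CCC[C:2]1=[N:6][CH2:1][N:9]=[C:4]1COC` has a ring of five atoms. C4, N9 and C1 come from the ylide, and C2 and N6 come from the cyano group. Two bonds form to close the ring: C4-C2 and C1-N6. C2-N6 and C4-N9 are drawn as double bonds here, C1 is a ring methylene between N6 and N9, and the propyl and methoxymethyl groups stay on their carbons. The drawing on this side carries no formal charges.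

For anyone planning to make this ring, the open matters are how high the climb is and where on the path its top lies. For the numbers that come, unless something else is named, an energy here is an electronic energy at B3LYP-D3(BJ)/def2-SVP in the gas phase and a barrier is counted from the complex of the two partners. Likewise, bond orders are Wiberg bond orders in the IAO basis and charges are IAO charges.

Look at the pairs C4 and C2, and C1 and N6. 3% into the stretch of the path in which the bonds change, the electronic energy at B3LYP-D3(BJ)/def2-SVP in the gas phase stands at 9.7 kcal/mol above the complex of the two partners; C4-C2 is 2.60 Å long (bond order 0.07), C1-N6 is 2.79 Å long (0.04).

Where does the transition state lie? The transition state is reached at 40% of the stretch of the path in which the bonds change.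

How high is it? The calculation finds a barrier that comes to 15.2 kcal/mol in electronic energy above the complex of the two partners at B3LYP-D3(BJ)/def2-SVP in the gas phase. Beside it stands a barrier that comes to 16.9 kcal/mol in electronic energy above the complex of the two partners at ωB97M-V/def2-TZVP//B3LYP-D3(BJ)/def2-SVP in the gas phase.

Does that transition state count as early or late? Early or late is judged here by the bond orders: on average the two forming bonds have come 25% of their way at the transition state (early under 40%, late over 60%), which makes it early; the place on the way, in per cent of the stretch, is a second measure. The path runs in one stage.

Now turn to C4-C2 and C1-N6 once more, on the other side of the top. 98% into the stretch of the path in which the bonds change, the electronic energy at B3LYP-D3(BJ)/def2-SVP in the gas phase stands at 36.9 kcal/mol below the complex of the two partners; C4-C2 is 1.63 Å long (bond order 0.95), C1-N6 is 1.52 Å long (0.98).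

The point at 98% of that stretch is not the path's end: its energy stands 13.2 kcal/mol above the minimum at the product end of the path. In the calculation the step has a reaction energy of -50.1 kcal/mol in electronic energy between the minima at the two ends of the path at B3LYP-D3(BJ)/def2-SVP in the gas phase.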